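`C[O:10][CH2:3][C@@H:13](O)CO>>C[O+:10]=[CH-:3].OC[CH2:13]O` is the first reaction. Four atoms are named here. O10 is the ether oxygen of the reactant, with a methyl group on one side and C3 on the other. C3 is the methylene carbon between O10 and C13, and H3 is one of its two hydrogens. C13 is the stereocentre: it holds a hydroxyl group, a hydroxymethyl group, one hydrogen of its own and C3. The molecule `COC[C@@H](O)CO` is an open chain, a diol with a methyl ether at one end.

Now bond by bond. C3-C13 breaks, and the chain ends up as two molecules. C3-H3 breaks and C13-H3 forms: the hydrogen leaves the methylene carbon and lands on the neighbouring carbon that is departing. O10-C3 rises to a double bond in the drawing of the product. Two bonds break, one forms. `C[O+:10]=[CH-:3]` keeps the methyl group, O10 and C3; O10 has a formal plus charge, and C3 has a formal minus charge and a single hydrogen left. `OC[CH2:13]O` is ethylene glycol: C13 is now a methylene carbon with the former H3 on it, and the stereocentre is gone. At the transition state three of the four named atoms form a ring, and a bond that changes lies outside it.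

`N[c:5]1[cH:9][cH:12][cH:6][nH:14]1>>N[C+:5]1[CH2:9][C-:12]=[CH:6][NH:14]1` is the second reaction. The reactant is a five-membered ring with one nitrogen in it and an amino group on a carbon beside that nitrogen. Every ring atom has a label, and one hydrogen is named after its carbon. C5 bears the amino group and stands between N14 and C9. N14 is the ring nitrogen and has a hydrogen of its own. C9 and C6 each carry one hydrogen; C9 is next to C5, C6 is next to N14. C12 lies between C9 and C6 and carries H12.

C12-H12 breaks and C9-H12 forms: H12 moves to the neighbouring ring carbon. One bond breaks, one forms, and the ring stays closed. C5-C9 drops to a single bond in the product drawing. In `N[C+:5]1[CH2:9][C-:12]=[CH:6][NH:14]1` C9 is a methylene carbon, C12 has a formal minus charge and no hydrogen, C5 has a formal plus charge, and the one double bond drawn in the ring runs from C12 to C6. The amino group and the hydrogen on N14 are untouched.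

Side by side, from the drawings alone. In both reactions a hydrogen goes from one carbon to the carbon next to it. Both start from a neutral molecule with no formal charges, and both end with a plus and a minus drawn in one product, the minus on a carbon that gave up its hydrogen. The plus is on an oxygen in the first reaction and on a carbon in the second reaction. The first reaction has an open chain with three oxygens, and a carbon-carbon bond breaks in it. The second reaction has a ring with two nitrogens on or in it, and its skeleton stays in one piece. A stereocentre is lost in the first reaction; the second reaction has none to start with. Counting molecules and hydrogens, the first reaction turns one molecule into two, the second reaction one into one; in both a hydrogen is among the atoms whose bonds form or break.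

How high is each barrier, and what does each kind of energy do to it?

Each barrier is counted from the minimum at the reactant end of the path; all stand at ωB97M-V/def2-TZVP on geometries from B3LYP-D3(BJ)/def2-SVP in the gas phase. The frequencies at B3LYP-D3(BJ)/def2-SVP give the zero-point and thermal terms; the temperature is 298.15 K. The barrier of the first reaction, kind by kind, in kcal/mol: 81.7 (electronic energy), 77.0 (with zero-point energy), 77.1 (enthalpy), 77.1 (free energy, harmonic, 1 atm), 76.9 (free energy, low modes after Grimme, 1 M). From electronic energy to free energy, the second reaction's barrier in kcal/mol reads 81.8, 78.3 (zero-point energy added), 78.1 (enthalpy), 78.6 (free energy, harmonic, 1 atm), 78.5 (free energy, low modes after Grimme, 1 M).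

Start with the zero-point term: adding zero-point energy moves the first reaction's barrier by -4.7 kcal/mol and the second reaction's by -3.5 kcal/mol: the first reaction's step is the lower by 1.2 kcal/mol. Next the step out of the enthalpy: from enthalpy to free energy (harmonic, 1 atm) the first reaction's barrier shifts by 0.0 kcal/mol and the second's by +0.5 kcal/mol: the two steps are about the same.

Where do these zero-point steps stand among other computed reactions of their own kind? For the chain that splits, the first reaction's zero-point step, -4.7 kcal/mol, lies between the first and the last tenth of the 1,588 computed reactions in which one molecule ends as more: median -4.2 kcal/mol, first and last tenth -6.1 kcal/mol and -2.3 kcal/mol. For the ring that stays whole, the second reaction's zero-point step, -3.5 kcal/mol, lies between the first and the last tenth of the 5,363 computed reactions in which one molecule stays one: median -2.2 kcal/mol, first and last tenth -3.9 kcal/mol and -0.9 kcal/mol.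

Then the standard state. A move of the standard state from 1 atm to 1 M changes neither free-energy barrier: one species goes in and one saddle point comes out in each reaction.

What is left at the end of the ladder? In the calculation, the two barriers, within 1.0 kcal/mol of each other in electronic energy, lie 1.6 kcal/mol apart in free energy (low modes after Grimme, 1 M), the second reaction's the higher. The zero-point step is the lower for the reaction whose molecule ends as more, as in 73 of 100 pairs of this kind.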